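On seeing `C[CH:5]1[C:2](=O)[O:8][CH:1]([OH:9])[CH:6]1C`, the forecaster thought of a five-membered ring coming apart into three fragments in one motion. The drawn products are `[H]/[O+:9]=[C-:1]\[H]`, `C/[CH:5]=[CH:6]\C` and `O=[C:2]=[O:8]`. In the drawing, C1-C6 breaks, C5-C2 breaks and C1-O8 breaks. C1 keeps only its hydroxyl oxygen O9 and its hydrogen.

What would set the cost of such a step? The forecaster reasoned that the fragment built on C1 is a high-energy species and that it should dominate the price. It thought that C1 would have to be largely detached at the saddle point. The forecaster argued that the gains from the two stable fragments would arrive only once both ring bonds at C1 were stretched. From this it expected a barrier above ordinary pericyclic values, and it expected a late transition state. On geometry, the forecaster expected C1-C6 to be the more stretched of the two bonds at C1, since its cleavage was thought to create the alkene and to be eased by the methyl groups. The forecaster pictured C1-O8 as staying shorter, because the oxygen lone pairs should keep some bonding to C1.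

What has to be known before any of this can be weighed? The geometry comes up at once. In the ring the calculation gives C1-C6 measuring 1.53 Å at the reactant end of the path and C1-O8 measuring 1.44 Å. At the saddle point it gives lengths of 2.38 Å for C1-C6 and 2.27 Å for C5-C2 and 2.07 Å for C1-O8 at the transition state. The reacting atoms form a ring of five atoms there, and the calculation finds a single imaginary frequency of 509i cm-1.

How far have the bonds changed at that point? A convention is needed for that question: the bond orders are of Wiberg's kind, in the IAO basis and the charges are IAO charges, at B3LYP-D3(BJ)/def2-SVP. By that count, on average the three breaking bonds stand at 75% of their change in bond order at the transition state. For the two bonds at C1, at the transition state, C1-C6 and C1-O8 are about equally far along. The calculation also gives a synchronicity of 1.00 at the transition state, and the path runs in one stage. What happens at C1 itself can be asked of the charges, where the calculation gives a charge of 0.28 e on C1 at the reactant end of the path and a charge of -0.01 e on C1 at the transition state.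

How high is the climb? For that a second convention has to be fixed: energies are given in electronic energy at ωB97M-V/def2-TZVP//B3LYP-D3(BJ)/def2-SVP in the gas phase, unless something else is named, and a barrier is counted from the minimum at the reactant end of the path. With it in place, the same saddle point gives a barrier in electronic energy above the minimum at the reactant end of the path in the gas phase of 106.5 kcal/mol at B3LYP-D3(BJ)/def2-SVP, 114.2 kcal/mol at M06-2X/def2-TZVP and 113.5 kcal/mol at ωB97M-V/def2-TZVP. What lies on the other side of the saddle point? The calculation gives a reaction energy of 81.2 kcal/mol in electronic energy between the minima at the two ends of the path at ωB97M-V/def2-TZVP//B3LYP-D3(BJ)/def2-SVP in the gas phase.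

Now the items, one at a time. On the place of the saddle point along the path: the blind forecast that the transition state would be late holds: the transition state is late. On the carbon-carbon bond at C1: the blind forecast of 2.15 Å for C1-C6 at the transition state came out 0.23 Å too short. On the carbon-oxygen bond at C1: the forecast of 1.95 Å for C1-O8 came out 0.12 Å too short, which counts as a hit. On the height: the blind forecast of 80.0 kcal/mol for the barrier in electronic energy above the minimum at the reactant end of the path at ωB97M-V/def2-TZVP//B3LYP-D3(BJ)/def2-SVP in the gas phase came out 33.5 kcal/mol too low.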